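In the reaction as drawn, `C[C:5]1(C)[CH2:2][N:8](c2ccc([N+](=O)[O-])cc2)[C:1]1=O>>C[C:5](C)=[CH2:2].O=[N+]([O-])c1ccc([N:8]=[C:1]=O)cc1`, two methyl groups sit on C5, two hydrogens on C2, a para-nitrophenyl group on N8 and a carbonyl oxygen on C1. As drawn, from left to right, this step is a [2+2] cycloreversion of a beta-lactam to an alkene and an isocyanate. The left side holds one molecule, `C[C:5]1(C)[CH2:2][N:8](c2ccc([N+](=O)[O-])cc2)[C:1]1=O`, a cyclic amide whose four-membered ring contains three carbons and one nitrogen. The right side holds two molecules: the alkene `[CH2:2]=[C:5](C)C`, a branched hydrocarbon of four carbons, and the aryl isocyanate `O=[C:1]=[N:8]c1ccc([N+](=O)[O-])cc1`. The bond C5-C1, between the quaternary ring carbon and the carbonyl carbon, breaks. The bond C2-N8, between the methylene carbon and the amide nitrogen, breaks as well. These two bonds share no atom, and they stand opposite each other in the ring. C5-C2 rises to a double bond, and this is the double bond of the alkene. N8-C1 rises to a double bond, and this is the nitrogen-carbon double bond of the isocyanate group. No pair of atoms is joined on the product side that was unjoined on the left. Each product carries two of the four ring atoms: C5 and C2 end up in the alkene, N8 and C1 in the isocyanate. C5 carries four carbon substituents on the left and three on the right, and N8 carries three substituents on the left and two on the right. C1 carries two double bonds on the right. In this class one molecule becomes two; the geometries, the harmonic frequencies and the energies all come from one level, B3LYP-D3(BJ)/def2-SVP in the gas phase; a reaction energy here is the product side's energy less the reactant side's, taken between the separate, relaxed molecules of the two sides; each species counts as an ideal gas at 1 atm, 298.15 K; what is called the entropy term is minus the temperature times the change of entropy: plus where entropy is lost, minus where it is gained. This step has an electronic reaction energy of 20.7 kcal/mol; in free energy it stands at 3.4 kcal/mol: a correction of -17.3 kcal/mol. The entropy term alone comes to -14.3 kcal/mol: two molecules move and turn freely where one did, and what was vibration is now free motion; zero-point energy and thermal enthalpy make up the other -3.0 kcal/mol of the correction. Taking every class together, over 8,900 computed steps in which one molecule becomes two, none larger than 27 non-hydrogen atoms, the corrections centre on a median of -15.2 kcal/mol, with four in five between -17.1 kcal/mol and -13.4 kcal/mol; a step of an unknown class can go by the rule by the count of molecules: take 15.2 kcal/mol off its electronic reaction energy, with a margin of 1.9 kcal/mol. The margin is too narrow for some kinds of splitting, though, which take off about 18 kcal/mol. Within the class, over 46 counted steps, the correction has its median at -16.8 kcal/mol; -17.9 kcal/mol to -16.2 kcal/mol holds four of five; this step lies inside that range. The class's own rule puts the reaction energy in free energy of a further step of the class at its electronic reaction energy less 16.8 kcal/mol, margin 1.1 kcal/mol (how far that range reaches from its median: at least four in five of the counted steps stay within that margin); both margins are on the correction between the two kinds of energy, neither on the level's own error. The rule by the count of molecules, worked on this step, gives 5.5 kcal/mol where the calculation has 3.4 kcal/mol: 2.1 kcal/mol apart, outside that rule's margin of 1.9 kcal/mol. By the class's rule the estimate is 20.7 kcal/mol less 16.8 kcal/mol, or 3.9 kcal/mol: a gap of 0.5 kcal/mol to the computed 3.4 kcal/mol, inside that rule's margin of 1.1 kcal/mol; of the two the class's rule lands nearer.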